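Start with what is drawn. The reactant `[H]/N=[C:3](\C)[NH:5][N:1]=[O:8]` has one central carbon, C3, carrying a methyl group, an imine nitrogen with its own hydrogen, and the nitrogen N5. N5 bears a hydrogen and is tied to the nitroso group, N1 double-bonded to O8. In the product `[H]/N=[C:3](\C)[O:8]/[N:1]=[N:5]/[H]` the same carbon keeps its methyl group and its imine nitrogen, but it now hangs on oxygen. The C3-O8 bond forms and the N5-C3 bond breaks. In the drawings N5-N1 rises to a double bond and N1-O8 drops to a single bond. The carbon has moved from one end of the three-atom chain N5, N1, O8 to the other, and the reacting atoms C3, N5, N1 and O8 close a ring of four atoms at the transition state.

What would one expect from these drawings alone? The forecaster pictured the step as the nitroso oxygen adding to the amidine carbon, with the nitrogen expected to be pushed out afterwards. It reasoned that the oxygen would have to bond to the carbon before the carbon-nitrogen bond could let go, so the new bond should change ahead of the old one. The forecaster thought that the imine nitrogen could take up charge for a moment, as a carbonyl oxygen would. Even so, it expected no separate tetrahedral intermediate, only one continuous stage. The transition state should, in the forecaster's view, lie in the middle of the bond changes. For the height of the barrier the forecaster weighed a tight ring, a weak nucleophile and a weaker electrophile than an acyl carbon against a good leaving group and the help expected from the imine nitrogen.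

Now to the computed path, from the reactant end onward. Two conventions come before any number: barriers are counted from the minimum at the reactant end of the path; unless something else is named they are given in electronic energy, in the gas phase, at B3LYP-D3(BJ)/def2-SVP, and the bond orders are of Wiberg's kind, in the IAO basis.

The pair to watch throughout is the old bond from C3 to nitrogen and the new one from C3 to oxygen. On the way up, at 51% of the stretch of the path in which the bonds change the electronic energy at B3LYP-D3(BJ)/def2-SVP in the gas phase is 35.0 kcal/mol above the minimum at the reactant end of the path, with C3-O8 at 2.04 Å (bond order 0.20), N5-C3 at 1.72 Å (0.70).

Where is the top of the hill? In the calculation, the transition state comes at 66% of the stretch of the path in which the bonds change. The climb to it comes out as a 43.5 kcal/mol barrier in electronic energy above the minimum at the reactant end of the path at B3LYP-D3(BJ)/def2-SVP in the gas phase. A single-point energy on the same geometries gives a 42.4 kcal/mol barrier in electronic energy above the minimum at the reactant end of the path at ωB97M-V/def2-TZVP//B3LYP-D3(BJ)/def2-SVP in the gas phase. On the height: the blind forecast of 30.0 kcal/mol for the barrier in electronic energy above the minimum at the reactant end of the path at B3LYP-D3(BJ)/def2-SVP in the gas phase came out 13.5 kcal/mol too low.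

Beyond the top the same two bonds are again the thing to look at, and at 75% of the stretch of the path in which the bonds change the electronic energy at B3LYP-D3(BJ)/def2-SVP in the gas phase is 40.7 kcal/mol above the minimum at the reactant end of the path, with C3-O8 at 1.80 Å (bond order 0.54), N5-C3 at 2.02 Å (0.28).

That leaves the questions about the course of the path. As to where the saddle point sits, the blind forecast that the transition state would be central holds: judged by how far the bond changes have come, the transition state is central. The forecast that the path would run in one stage holds: the path has a single stage. Regarding the sequence of the two bonds at C3, the forecast that C3-O8 would change before N5-C3 along the path has the numbers leaning against it: the bond orders put N5-C3 ahead, though its lead is not wide enough on every measure for a firm call.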